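The groups at the reacting atoms can be read from the reaction as drawn, `C[N:5]([SiH3:8])[C:3](c1ccncc1)=[O:4]>>C/[N:5]=[C:3](\c1ccncc1)[O:4][SiH3:8]`. On the left, the reactant `C[N:5]([SiH3:8])[C:3](c1ccncc1)=[O:4]` is an amide whose nitrogen bears no hydrogen. C3 has three neighbours: O4, joined by a double bond; N5, joined by a single bond; and a pyridine ring, attached through a ring carbon. N5 also has three neighbours: C3, a methyl group and the silyl group, whose silicon atom is Si8. Si8 bears three hydrogens, and N5 is its one neighbour other than hydrogen. The pyridine ring has six atoms, five of carbon and one of nitrogen, and its nitrogen stands opposite the ring carbon that carries the side chain. On the right, the product `C/[N:5]=[C:3](\c1ccncc1)[O:4][SiH3:8]` is a silyl imidate. C3 is now joined to N5 by a double bond and to O4 by a single bond, and it keeps the pyridine ring. O4 carries Si8, and N5 has two neighbours, C3 and the methyl group. Neither structure carries a formal charge.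

As drawn, from left to right, this step is a 1,3-shift of a silyl group from nitrogen to oxygen.

Two bonds at Si8 are involved: Si8-O4 forms and Si8-N5 breaks. N5 and O4 are both bonded to C3 on each side of the arrow, so the silicon passes between two atoms that share one neighbour. In the same step, N5-C3 rises to a double bond and C3-O4 drops to a single bond. Si8 has four neighbours at each end, the three hydrogens and one of the two atoms N5 and O4. The carbon skeleton is untouched as drawn: the methyl group stays on N5, the pyridine ring stays on C3, and the ring itself takes no part in the bond changes that the drawing marks. Read across the arrow, the atoms of the reactant and the product are the same, and this single molecule simply changes its connectivity at silicon.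

At B3LYP-D3(BJ)/def2-SVP in the gas phase: electronic energies, counted from the minimum at the reactant end of the path; a bond's progress is the share made of its change in Wiberg bond order between the path's two ends.

The step has a barrier of 12.5 kcal/mol and a reaction energy of +4.6 kcal/mol.

The saddle point in numbers: Si8-O4 1.93 Å (bond order 0.46) and Si8-N5 2.02 Å (bond order 0.47).

The 162 steps of its class, computed alike, have a median of 52% for how far the two forming and breaking bonds have come at the saddle point, and eight of ten lie between 48% and 54%; here it is 52% on the mean: this step lies inside that span.

These steps split at their median reaction energy, +4.6 kcal/mol: the less uphill half has its saddle points at a median of 50%, the other half at 53%: 3 points apart, the less uphill half the less far along, but step by step the tie is weak (a correlation of +0.47 between reaction energy and progress; under +0.50): in this class the two halves do not part clearly; this step is of the less uphill half.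

Its class beside two others computed alike, in the order of their median reaction energies; each gives that median and the median of how far the bonds have come at the saddle points: 72 steps of the kind a 1,3-dipolar cycloaddition of a nitrile oxide to a thiocarbonyl group: -35.0 kcal/mol, 23%; 97 steps of the kind a [2,3]-sigmatropic rearrangement of an allylic sulfoxide or selenoxide (the Mislow-Evans type): -10.3 kcal/mol, 45%; this step's own class, 162 steps: +4.6 kcal/mol, 52%.

Within 4 points of the median of this step's class: there lie eight of ten or more of its steps, and so much a next step of the class has to allow for. At the more reliable ωB97M-V/def2-TZVP the median reaction energy for the 1,3-dipolar cycloaddition of a nitrile oxide to a thiocarbonyl group would be about -45 kcal/mol in place of -35.0 kcal/mol. At ωB97M-V/def2-TZVP the median reaction energy for the [2,3]-sigmatropic rearrangement of an allylic sulfoxide or selenoxide would be about -1 kcal/mol in place of -10.3 kcal/mol. In solution an allylic sulfoxide is as a rule more stable than its sulfenate, so that rearrangement usually runs slightly uphill.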